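If the methyl group on the aldehyde carbon is swapped for a trifluoromethyl group, what happens to the barrier of its ring closure with the bromine-bearing ketene?

Let us start with the drawings. The ketene `O=[C:3]=[CH:5]Br` carries its bromine on C5, next to the central carbon C3. The aldehyde is `C[CH:9]=[O:4]` in the methyl member and `[O:4]=[CH:9]C(F)(F)F` in the trifluoromethyl member. In both members C5-C9 and C3-O4 form. The product of the methyl member, `C[C@H:9]1[O:4][C:3](=O)[C@@H:5]1Br`, has a four-membered ring. The group that varies sits directly on C9, one end of the new bond C5-C9.

From these structures the forecaster reasoned that the attack on C9 would carry the main cost of the step. It expected the trifluoromethyl group to make C9 a far stronger acceptor of electron density. The methyl group should do the opposite, and its help to the donation from O4 to C3 should not make up for that. The forecaster concluded that the trifluoromethyl member would have the lower barrier, and it guessed the size of the gap as well.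

What follows is electronic energy at ωB97M-V/def2-TZVP on geometries from B3LYP-D3(BJ)/def2-SVP in the gas phase wherever nothing else is named, with each barrier counted from the separated molecules. The blind forecast that the trifluoromethyl member would have the lower barrier holds: the barrier in electronic energy above the separated molecules at ωB97M-V/def2-TZVP//B3LYP-D3(BJ)/def2-SVP in the gas phase for the methyl member, 18.3 kcal/mol, is higher than that for the trifluoromethyl member, 16.8 kcal/mol. As for the size of the gap, the blind forecast of 4.0 kcal/mol for the gap by which the trifluoromethyl member would lie below the other, both barriers taken in electronic energy above the separated molecules at ωB97M-V/def2-TZVP//B3LYP-D3(BJ)/def2-SVP in the gas phase, came out 2.5 kcal/mol too large. From one member to the other, the barrier in electronic energy above the separated molecules at ωB97M-V/def2-TZVP//B3LYP-D3(BJ)/def2-SVP in the gas phase of the trifluoromethyl member lies 1.5 kcal/mol below that of the methyl member.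

Now go to the two transition states and take the bonds one at a time. Bond orders are Wiberg bond orders in the IAO basis, at B3LYP-D3(BJ)/def2-SVP. The bond to ask about at once is C5-C9, with its end on the carbon that bears the varied group. In the optimised structures, C5-C9 at the transition state of the methyl member, 2.41 Å, is longer than that bond at the transition state of the trifluoromethyl member, 2.10 Å. In bond order, the share of its change in bond order that C5-C9 has made at the transition state of the trifluoromethyl member, 38%, is larger than that at the transition state of the methyl member, 28%. Then comes C3-O4, the bond from the aldehyde oxygen to the central ketene carbon. For this bond, C3-O4 at the transition state of the methyl member, 1.67 Å, is shorter than that bond at the transition state of the trifluoromethyl member, 2.04 Å, and the share of its change in bond order that C3-O4 has made at the transition state of the trifluoromethyl member, 25%, is smaller than that at the transition state of the methyl member, 49%. Along the path, the transition state is early in both members. Where the step ends, the calculation finds that the reaction energy in electronic energy between the separate, relaxed molecules of the two sides at ωB97M-V/def2-TZVP//B3LYP-D3(BJ)/def2-SVP in the gas phase for the trifluoromethyl member, -40.9 kcal/mol, is lower than that for the methyl member, -36.6 kcal/mol. For a second look at the barriers, the barrier in electronic energy above the separated molecules at B3LYP-D3(BJ)/def2-SVP in the gas phase for the methyl member, 13.8 kcal/mol, and that for the trifluoromethyl member, 13.3 kcal/mol, are about the same.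

And the C5-C9 distance at the transition state, does it go along with the barrier here?

In this pair the lower barrier in electronic energy above the separated molecules at ωB97M-V/def2-TZVP//B3LYP-D3(BJ)/def2-SVP in the gas phase goes with the shorter C5-C9 distance at the transition state.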